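`C[Si](C)(C)Cc1ccc[n:2][c:8]1[N:7]=[N+:3]=[N-:9]>>C[Si](C)(C)Cc1ccc[n:2]2[c:8]1[n:7][n:3][n:9]2`

`C[Si](C)(C)Oc1ccc[n:2][c:8]1[N:7]=[N+:3]=[N-:9]>>C[Si](C)(C)Oc1ccc[n:2]2[c:8]1[n:7][n:3][n:9]2`

One class holds both reactions shown: taken from left to right as drawn, either one is an azide-tetrazole ring closure.

The single change between the two structures is one atom: the methylene carbon that ties the trimethylsilyl unit to the ring in the (trimethylsilyl)methyl member is an oxygen in the trimethylsiloxy member. On the left-hand side of each reaction stands a pyridine with an open azide chain. The ring nitrogen is N2, its neighbour C8 carries the chain, and the chain runs N7, N3, N9, with N9 at its free end. On the right-hand side stands one fused bicycle: a five-membered ring of four nitrogens and one carbon shares an edge with the six-membered ring. The new bond is N2-N9, which closes that ring, and it is the one bond that the right-hand side has and the left-hand side lacks. No bond is gone. C8-N7, drawn single on the left, rises to a double bond on the right, and N7-N3 drops from a double bond to a single bond. The formal plus on N3 and the formal minus on N9 are absent from the right-hand side. In both members, and on both sides, the changed group stands on the ring carbon next to C8, an atom whose bonds change.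

Either member's reaction energy is a difference between the reactant and the product, each at its lowest located minimum: right-hand side less left-hand side; in the solvent model no structure is relaxed again: reactants and products stand as optimised in the gas phase; lower means more negative or less positive, and a lower member is named only where the two differ by more than 1.0 kcal/mol; the level B3LYP-D3(BJ)/def2-SVP and electronic energy are common to the four reaction energies.

The reaction energies in the gas phase are -0.9 kcal/mol (the (trimethylsilyl)methyl member) and -2.6 kcal/mol (the trimethylsiloxy member), so that the trimethylsiloxy member lies 1.7 kcal/mol lower.

In a conductor-like polarizable continuum model of toluene, -3.7 kcal/mol is computed as the reaction energy of the (trimethylsilyl)methyl member, -4.4 kcal/mol as that of the trimethylsiloxy member; neither is named as the lower, since 0.7 kcal/mol is too close to call.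

Run the trimethylsiloxy member's reaction forwards and the (trimethylsilyl)methyl member's backwards, on paper: the energy of that exchange is the trimethylsiloxy member's reaction energy less the (trimethylsilyl)methyl member's.

The (trimethylsilyl)methyl member's reaction energy shifts by -2.8 kcal/mol between the gas phase and the conductor-like model of toluene; the trimethylsiloxy member's shifts by -1.8 kcal/mol; that takes the difference from -1.7 kcal/mol to -0.7 kcal/mol: a change of 1.0 kcal/mol.

In this class, where 217 pairs of 176 reactions are counted, the median sizes are 3.1 kcal/mol for the shift of a reaction energy and 0.2 kcal/mol for the change of a difference; in eight pairs out of ten the change stays at 0.4 kcal/mol or less; for the 57 pairs that can be ranked in the gas phase, the ranking in the conductor-like model of toluene is the same in 47, reversed in none and too close to call in 10; this pair was itself counted.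

For one more pair from the class, carry the difference in the gas phase over unchanged; eight times out of ten the difference in the conductor-like model of toluene lies within 0.4 kcal/mol of that; of the 57 ranked pairs the ranking survives in 47; the 0.2 kcal/mol of a difference compares with 3.1 kcal/mol for a reaction energy on its own: at least double; the counts compare one setting with the other and give no verdict on the continuum model.

This pair: a change of 1.0 kcal/mol in the difference, outside the 0.4 kcal/mol that covers eight pairs in ten; the trimethylsiloxy member lies lower in the gas phase, while in the conductor-like model of toluene no lower member can be named.

How often such an estimate holds was counted on some computed cases of the class; for further cases it may hold less often.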